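Start with the bonds that have to be made and broken, and read them off the labels of this reaction: `CC(=O)N(C)[C@]1(C)C[C@@H:8]2[N:5]=[N:2][C@@:6]1(C)[N:9]=[N:7]2>>CC(=O)N(C)[C@]1(C)C[CH:8]=[N:5][N:2]=[C:6]1C.[N:7]#[N:9]`. The step drawn here, read from left to right, is a retro-Diels-Alder loss of dinitrogen from the bicyclic adduct of an azine and an alkene. Which bonds are lost? Two break, C6-N9 and N7-C8, and you will find no pair of atoms bonded in the products that was unbonded in the reactant. What does the reactant look like around those two bonds? Three bridges of two atoms each link the bridgehead carbons C6 and C8, and every ring of the cage has six members. One bridge is N9-N7, drawn as a double bond; a second is N5-N2, also drawn double; the third is a methylene group joined to a quaternary ring carbon. What sits on the bridgeheads? C6 bears a methyl group and is bonded to the quaternary carbon, while C8 bears a hydrogen and is bonded to the methylene group. The quaternary carbon carries a methyl group and an amide nitrogen, and that nitrogen bears a methyl group and an acetyl group. What comes out of the cage? The N9-N7 bridge departs as free dinitrogen, and N9-N7 rises to a triple bond. Behind it stays one six-membered ring, in which C8-N5 rises to a double bond, C6-N2 rises to a double bond and N5-N2 drops to a single bond. C6 now bears its methyl group on a carbon-nitrogen double bond, and C8 its hydrogen on another. The geometries come from B3LYP-D3(BJ)/def2-SVP; the barriers, electronic energies in the gas phase, count from the reactant at its lowest located minimum. At B3LYP/def2-SVP this step's barrier is 8.4 kcal/mol, at B3LYP-D3(BJ)/def2-SVP 8.8 kcal/mol: a move by +0.4 kcal/mol. Over 376 steps of the class, computed alike, that change has a median of +0.3 kcal/mol; its middle eight tenths run from +0.1 kcal/mol to +0.6 kcal/mol: this step lies inside that span. A small median move, +0.3 kcal/mol: the allowance is what to mind; for a next step of this class computed alike, add the class's median to its barrier at B3LYP/def2-SVP and allow 0.3 kcal/mol either way for the barrier at B3LYP-D3(BJ)/def2-SVP: in the class itself that held for eight of ten or more of the steps. With nothing added this step's barriers at B3LYP/def2-SVP and at B3LYP-D3(BJ)/def2-SVP lie 0.4 kcal/mol apart; with the median added the sum reads 8.7 kcal/mol and misses by 0.1 kcal/mol: within the allowance. This step is itself among the 376 steps counted.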